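Which bonds have to be made and broken in the step `Brc1ccc([S@:4](=[O:5])[S:6][CH2:8]c2ccccc2)cc1>>Brc1ccc([S:4][OH:5])cc1.c1ccc([CH:8]=[S:6])cc1`, and how high is its barrier?

The bond H8-O5 has to be made, and the bonds H8-C8 and S6-S4 have to be broken. The step drawn here, read from left to right, is a syn elimination of a thiosulfinate over five centres, giving a thiocarbonyl compound and a sulfenic acid.

The reactant `[O:5]=[S@:4]([S:6][CH2:8]c1ccccc1)c1ccc(Br)cc1` is a neutral thiosulfinate in which two sulfur atoms are bonded to each other, and no atom carries a formal charge on either side of the step. S4 carries three groups as drawn: O5 through a double bond, S6 through a single bond, and a benzene ring with a bromine atom para to S4. S4 is also drawn as a stereocentre with a defined configuration. S6 has two neighbours, S4 and C8. C8 is a methylene carbon that bears H8, a second hydrogen, S6 and an unsubstituted phenyl ring. O5 has S4 as its sole neighbour. The reacting atoms thus form the chain O5, S4, S6, C8, with H8 on the far end from O5.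

One molecule goes in and two come out, as the loss of S6-S4 divides that chain. The first product, the sulfenic acid `[OH:5][S:4]c1ccc(Br)cc1`, has the new bond H8-O5, and its S4 bears two groups, the ring and O5, with a single bond to oxygen and no stereocentre as drawn. In the second, the thiocarbonyl compound `[S:6]=[CH:8]c1ccccc1`, C8-S6 rises to a double bond, C8 bears one hydrogen, and S6 has C8 as its sole neighbour.

The two barriers are taken from the reactant at its lowest located minimum; one level serves throughout, B3LYP-D3(BJ)/def2-SVP, for geometries and harmonic frequencies too; free energies are for an ideal gas at 1 atm, 298.15 K; in this class one molecule passes through the saddle point.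

To the electronic barrier are added the changes in zero-point energy and thermal enthalpy and the entropy term, which is minus the temperature times the change in entropy.

The correction of -3.5 kcal/mol carries this step's electronic barrier, 14.6 kcal/mol, to the barrier in free energy, 11.1 kcal/mol.

Among 96 steps of this class the correction runs from -4.1 kcal/mol to -2.8 kcal/mol in four cases of five, with -3.2 kcal/mol as its median; the step told here lies inside that range.

For a further step of the class: its electronic barrier less 3.2 kcal/mol, margin 0.9 kcal/mol: enough in at least four of five counted steps.

The rule's answer for this step is 11.4 kcal/mol, the calculated barrier 11.1 kcal/mol; they part by 0.3 kcal/mol: inside the margin. The def2-SVP basis is too small for the bonds of oxidised sulfur. This step's electronic barrier is better taken from ωB97M-V/def2-TZVP, which on the same geometries gives 26.5 kcal/mol.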